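Look at what sits on and next to the reacting atoms in the step as drawn: `Fc1cc(F)cc([C:1]2=[C:6](Cl)[CH2:4][C:9](=[O:3])[CH2:8]2)c1>>[O+:3]#[C-:9].Fc1cc(F)cc([C:1]([C:6](Cl)=[CH2:4])=[CH2:8])c1`. The reactant `[O:3]=[C:9]1[CH2:4][C:6](Cl)=[C:1](c2cc(F)cc(F)c2)[CH2:8]1` is a five-membered ring with one ketone group and one carbon-carbon double bond. C9 is the carbonyl carbon, double-bonded to O3, and its two ring neighbours, C4 and C8, are methylene groups. What are those methylene groups bonded to, apart from C9? C4 is joined to C6, which carries the chlorine, and C8 is joined to C1, which carries a phenyl ring with two fluorines on it. C1 and C6 are the two ends of the ring double bond, so you find both substituents on that double bond and none on the carbons next to C9.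

Now read the right-hand side. You see `[C-:9]#[O+:3]`, which is carbon monoxide, and `[CH2:4]=[C:6](Cl)[C:1](=[CH2:8])c1cc(F)cc(F)c1`, an open-chain diene. Which bonds have to change to get there? C4-C9 breaks and C8-C9 breaks, so C9 leaves the ring with O3 still attached. C9-O3 rises to a triple bond. What happens to the four carbons left behind? C4-C6 rises to a double bond, C1-C8 rises to a double bond, and C6-C1 drops to a single bond. The chlorine stays on C6 and the aryl group stays on C1, while C4 and C8 become the two methylene ends of the diene. Two bonds break here and none forms between atoms that were apart; every other change is one of bond order.

How high is the barrier to all of this?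

Energies are electronic, at B3LYP-D3(BJ)/def2-SVP; the barrier is counted from the minimum at the reactant end of the path; each number in a solvent rests on single points at the gas-phase geometries and is set against the gas phase; 0.5 kcal/mol or less counts as about the same. For this extrusion the calculation finds a barrier of 56.5 kcal/mol in the gas phase. In the conductor-like model acetonitrile raises the barrier by 1.8 kcal/mol and toluene raises it by 1.0 kcal/mol. In SMD acetonitrile raises the barrier by 3.8 kcal/mol and toluene raises it by 3.2 kcal/mol. Between the conductor-like model and SMD the barrier differs most for toluene: by 2.2 kcal/mol, SMD's being the higher. Charges are IAO charges. As drawn, the labelled atoms are the ring carbons C1, C4, C6, C8 and C9 and the oxygen O3; at them C4-C9 and C8-C9 break, C4-C6 and C1-C8 rise to double bonds, C6-C1 drops to a single bond and C9-O3 rises to a triple bond. At the transition state the labelled atoms bear 0.43 e less charge, signs aside, than at the reactant end of the path. Take 100 steps computed alike whose labelled atoms bear over 0.10 e less charge, signs aside, at the transition state: acetonitrile in the conductor-like model lowers the barrier in 31 of them, leaves it about the same in 36 and raises it in 33; this step is among the 33 with the higher barrier; in SMD acetonitrile raises this step's barrier.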